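`C=CC[N+:6](=[CH2:5])[O-:2].C/[CH:7]=[CH:4]/C(F)(F)F`

Let us start with the bonds. C5-C4 forms and O2-C7 forms; those are the two new bonds that tie `C=CC[N+:6](=[CH2:5])[O-:2]` to `C/[CH:7]=[CH:4]/C(F)(F)F`. On the first molecule, C5 is the methylene carbon drawn with a double bond to N6, and O2 carries the formal negative charge while N6 carries the positive one. On the other molecule, C4 bears the trifluoromethyl group and C7 the methyl group. As the new bonds close, C5-N6 drops to a single bond and C4-C7 drops to a single bond. What we draw at the end is `C=CC[N:6]1[CH2:5][C@H:4](C(F)(F)F)[C@@H:7](C)[O:2]1`, a ring of five members with the allyl group still on nitrogen.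

At the saddle point the reacting atoms form a ring of five atoms, and the approach is exo. Endo and exo go by the alkene's methyl group here, and not by its trifluoromethyl group. The saddle point and the minima on both sides are optimised at B3LYP-D3(BJ)/def2-SVP in the gas phase; the remaining levels are single points on those structures.

Now the open questions. How high is the barrier? And how does that number differ once we change the level?

We fix the convention before any number goes on the board: energies are given in electronic energy at B3LYP-D3(BJ)/def2-SVP in the gas phase, unless something else is named, and a barrier is counted from the separated molecules.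

We take the shifts one level after another. Going from B3LYP-D3(BJ)/def2-SVP to B3LYP/6-31G(d)//B3LYP-D3(BJ)/def2-SVP, in electronic energy in the gas phase, raises the barrier, counted from the separated molecules, by 8.6 kcal/mol. Next on our board, going from B3LYP-D3(BJ)/def2-SVP to M06-2X/6-311+G(d,p)//B3LYP-D3(BJ)/def2-SVP, in electronic energy in the gas phase, raises the barrier, counted from the separated molecules, by 4.5 kcal/mol. Then, going from B3LYP-D3(BJ)/def2-SVP to PBE0-D3(BJ)/def2-TZVP//B3LYP-D3(BJ)/def2-SVP, in electronic energy in the gas phase, raises the barrier, counted from the separated molecules, by 5.2 kcal/mol. That leaves one functional name with two basis sets. Going from B3LYP-D3(BJ)/def2-SVP to ωB97X-D/def2-SVP//B3LYP-D3(BJ)/def2-SVP, in electronic energy in the gas phase, raises the barrier, counted from the separated molecules, by 2.3 kcal/mol. And finally, going from B3LYP-D3(BJ)/def2-SVP to ωB97X-D/def2-TZVP//B3LYP-D3(BJ)/def2-SVP, in electronic energy in the gas phase, raises the barrier, counted from the separated molecules, by 8.9 kcal/mol.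

With the shifts written down, we put the barriers themselves beside them, in that order of levels, beginning with the level of the geometry. For this saddle point the calculation finds a barrier in electronic energy above the separated molecules at B3LYP-D3(BJ)/def2-SVP in the gas phase that comes to 1.1 kcal/mol. The following entry is a barrier in electronic energy above the separated molecules at B3LYP/6-31G(d)//B3LYP-D3(BJ)/def2-SVP in the gas phase that comes to 9.7 kcal/mol. Beneath it we write a barrier in electronic energy above the separated molecules at M06-2X/6-311+G(d,p)//B3LYP-D3(BJ)/def2-SVP in the gas phase that comes to 5.5 kcal/mol. After that comes a barrier in electronic energy above the separated molecules at PBE0-D3(BJ)/def2-TZVP//B3LYP-D3(BJ)/def2-SVP in the gas phase that comes to 6.3 kcal/mol. The last pair begins with a barrier in electronic energy above the separated molecules at ωB97X-D/def2-SVP//B3LYP-D3(BJ)/def2-SVP in the gas phase that comes to 3.4 kcal/mol. The column closes with a barrier in electronic energy above the separated molecules at ωB97X-D/def2-TZVP//B3LYP-D3(BJ)/def2-SVP in the gas phase that comes to 10.0 kcal/mol.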